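What do the drawn structures settle, and what do they leave open? Start with the groups. In `CC[C:4](C)=[N+:5]=[N-:8]` the carbon C4 carries an ethyl and a methyl group and is double-bonded to N5, which bears the formal positive charge; N8, at the end of the chain, bears the negative one. In `O=C[CH:3]=[CH2:9]` the carbon C3 carries the aldehyde group, and C9 is the unsubstituted methylene end of the alkene. The product `CC[C@@:4]1(C)[N:5]=[N:8][C@H:3](C=O)[CH2:9]1` is a ring of five atoms with a nitrogen-nitrogen double bond.

Comparing the two sides gives the list of changes. C4-C9 forms and N8-C3 forms. C4-N5 drops to a single bond, and C9-C3 drops to a single bond. In the transition state the reacting atoms form a ring of five atoms, and the aldehyde-bearing partner is s-cis there.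

That is all the drawings tell. Three things remain to be known. Where on the path does the transition state lie? How high is it? And do the two new bonds close side by side, or one after the other?

None of these can be handled until the yardsticks are fixed. For the bonds: the bond orders are of Wiberg's kind, in the IAO basis. For the energies: barriers are counted from the complex of the two partners; unless something else is named they are given in electronic energy, in the gas phase, at B3LYP-D3(BJ)/def2-SVP.

Now to the top of the path. What has to be looked at there is the pair of distances between the partners, carbon to carbon and nitrogen to carbon, and the bond order that goes with each. The calculation finds that at 32% of the stretch of the path in which the bonds change the electronic energy at B3LYP-D3(BJ)/def2-SVP in the gas phase is 5.9 kcal/mol above the complex of the two partners, with C4-C9 at 2.16 Å (bond order 0.38), N8-C3 at 2.52 Å (0.18).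

How high, then, is the climb? The path itself shows a 5.9 kcal/mol barrier in electronic energy above the complex of the two partners at B3LYP-D3(BJ)/def2-SVP in the gas phase. A sceptic asks whether a second method on the same geometry tells another tale, and the answer is a 7.2 kcal/mol barrier in electronic energy above the complex of the two partners at ωB97M-V/def2-TZVP//B3LYP-D3(BJ)/def2-SVP in the gas phase.

A single point of the path cannot speak for the whole course, so the question of sequence needs its own answer. Followed from one end to the other, along the path N8-C3 lags behind C4-C9.

What is still to be checked is the product end. The thing to look at there is again the same pair of contacts, now as ring bonds, along with the energy relative to the starting complex. In the computed path, at 98% of the stretch of the path in which the bonds change the electronic energy at B3LYP-D3(BJ)/def2-SVP in the gas phase is 24.1 kcal/mol below the complex of the two partners, with C4-C9 at 1.56 Å (bond order 0.95), N8-C3 at 1.65 Å (0.85).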